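Two bonds have to form and two have to break, and I write the step out to name them: `[CH3:6][OH:8].C[C:3](C)=[N:4]c1cc(F)cc(F)c1>>[CH2:6]=[O:8].C[CH:3](C)[NH:4]c1cc(F)cc(F)c1`. H6-C6 breaks and H6-C3 forms. O8-H8 breaks and H8-N4 forms. C6-O8 rises to a double bond. C3-N4 drops to a single bond. The step drawn here, read from left to right, is an uncatalysed transfer of two hydrogens from an alcohol to an imine. I check the rest of the drawing. Two methyl groups stand on C3, and a ring with two fluorines stands on N4. These groups are spectators in the drawn bond changes.

I commit to one set of structures. The saddle point and the minima on both sides come from an optimisation at B3LYP-D3(BJ)/def2-SVP in gas phase. Every other level I use is a single point on those structures. So I have three questions. How high is the barrier at each level? What is the reaction energy at each level? How far does each level stand from the level of the structures?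

I fix the convention now. Unless something else is named, an energy here is an electronic energy at B3LYP-D3(BJ)/def2-SVP in the gas phase, and a barrier is counted from the separated molecules. I start with a barrier of 19.4 kcal/mol in electronic energy above the separated molecules at B3LYP-D3(BJ)/def2-SVP in the gas phase. Now the single points, one basis set after another. The first of them brings a barrier of 21.9 kcal/mol in electronic energy above the separated molecules at B3LYP-D3(BJ)/6-31G(d)//B3LYP-D3(BJ)/def2-SVP in the gas phase. The second yields a barrier of 26.2 kcal/mol in electronic energy above the separated molecules at B3LYP-D3(BJ)/def2-TZVP//B3LYP-D3(BJ)/def2-SVP in the gas phase. Two names remain, both on that same basis set. I write down a barrier of 31.4 kcal/mol in electronic energy above the separated molecules at M06-2X/def2-TZVP//B3LYP-D3(BJ)/def2-SVP in the gas phase. The list closes with a barrier of 31.3 kcal/mol in electronic energy above the separated molecules at ωB97M-V/def2-TZVP//B3LYP-D3(BJ)/def2-SVP in the gas phase.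

Now the other end of the path. Where do the two product molecules stand against the two starting molecules? I begin again with the structures' own level, and the calculation has a reaction energy in electronic energy between the separate, relaxed molecules of the two sides at B3LYP-D3(BJ)/def2-SVP in the gas phase that comes to -3.4 kcal/mol. In the same order, I note a reaction energy in electronic energy between the separate, relaxed molecules of the two sides at B3LYP-D3(BJ)/6-31G(d)//B3LYP-D3(BJ)/def2-SVP in the gas phase that comes to -1.8 kcal/mol. Next comes a reaction energy in electronic energy between the separate, relaxed molecules of the two sides at B3LYP-D3(BJ)/def2-TZVP//B3LYP-D3(BJ)/def2-SVP in the gas phase that comes to 0.1 kcal/mol. Then I reach a reaction energy in electronic energy between the separate, relaxed molecules of the two sides at M06-2X/def2-TZVP//B3LYP-D3(BJ)/def2-SVP in the gas phase that comes to 0.2 kcal/mol. I finish this list with a reaction energy in electronic energy between the separate, relaxed molecules of the two sides at ωB97M-V/def2-TZVP//B3LYP-D3(BJ)/def2-SVP in the gas phase that comes to -0.6 kcal/mol.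

That leaves the third question, and I take the barriers level by level against the level of the structures. Here is the first shift: going from B3LYP-D3(BJ)/def2-SVP to B3LYP-D3(BJ)/6-31G(d)//B3LYP-D3(BJ)/def2-SVP, in electronic energy in the gas phase, raises the barrier, counted from the separated molecules, by 2.5 kcal/mol. I stay with the same order for the second: going from B3LYP-D3(BJ)/def2-SVP to B3LYP-D3(BJ)/def2-TZVP//B3LYP-D3(BJ)/def2-SVP, in electronic energy in the gas phase, raises the barrier, counted from the separated molecules, by 6.8 kcal/mol. For the third, going from B3LYP-D3(BJ)/def2-SVP to M06-2X/def2-TZVP//B3LYP-D3(BJ)/def2-SVP, in electronic energy in the gas phase, raises the barrier, counted from the separated molecules, by 12.0 kcal/mol. One level remains, and going from B3LYP-D3(BJ)/def2-SVP to ωB97M-V/def2-TZVP//B3LYP-D3(BJ)/def2-SVP, in electronic energy in the gas phase, raises the barrier, counted from the separated molecules, by 11.8 kcal/mol.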